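Look at the bonds in `C[C@H:6]1[CH:3]=[C:5](c2cccc(Cl)c2)[CH2:4][C:9](=O)[O:1]1>>C/[CH:6]=[CH:3]/[C:5](c1cccc(Cl)c1)=[CH2:4].O=[C:9]=[O:1]`: C4-C9 breaks and C6-O1 breaks. The ring of six atoms opens in two places. Then C4-C5 rises to a double bond, C3-C6 rises to a double bond, O1-C9 rises to a double bond, and C5-C3 drops to a single bond. What stays put? The chlorophenyl group stays on C5 and the methyl group on C6.

The step drawn here, read from left to right, is a retro-hetero-Diels-Alder loss of carbon dioxide from a 3,6-dihydro-2-pyranone to a diene.

You have one saddle point for this step, optimised along with the minima on both sides at B3LYP-D3(BJ)/def2-SVP. Every other level you meet today is a single point on those geometries. So what is open? How high is the barrier, what does the reaction energy come to, and how far do these numbers differ from level to level?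

Unless something else is named, an energy here is an electronic energy at B3LYP-D3(BJ)/def2-SVP in the gas phase, and a barrier is counted from the reactant at its lowest located minimum. On the geometry's own level, the calculation gives a barrier in electronic energy above the reactant at its lowest located minimum at B3LYP-D3(BJ)/def2-SVP in the gas phase that comes to 32.4 kcal/mol. Between the two sides of the step you find a reaction energy in electronic energy between the separate, relaxed molecules of the two sides at B3LYP-D3(BJ)/def2-SVP in the gas phase that comes to 4.3 kcal/mol.

Change the basis set alone. The same saddle point now carries a barrier in electronic energy above the reactant at its lowest located minimum at B3LYP-D3(BJ)/def2-TZVP//B3LYP-D3(BJ)/def2-SVP in the gas phase that comes to 29.3 kcal/mol. For the two sides you read a reaction energy in electronic energy between the separate, relaxed molecules of the two sides at B3LYP-D3(BJ)/def2-TZVP//B3LYP-D3(BJ)/def2-SVP in the gas phase that comes to -2.3 kcal/mol. Going from B3LYP-D3(BJ)/def2-SVP to B3LYP-D3(BJ)/def2-TZVP//B3LYP-D3(BJ)/def2-SVP, in electronic energy in the gas phase, lowers the barrier, counted from the reactant at its lowest located minimum, by 3.1 kcal/mol.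

Now return to the original basis set and change the functional, which brings you to PBE0-D3(BJ)/def2-SVP. Here the step shows a barrier in electronic energy above the reactant at its lowest located minimum at PBE0-D3(BJ)/def2-SVP//B3LYP-D3(BJ)/def2-SVP in the gas phase that comes to 37.3 kcal/mol. Its two sides give a reaction energy in electronic energy between the separate, relaxed molecules of the two sides at PBE0-D3(BJ)/def2-SVP//B3LYP-D3(BJ)/def2-SVP in the gas phase that comes to 10.9 kcal/mol. Going from B3LYP-D3(BJ)/def2-SVP to PBE0-D3(BJ)/def2-SVP//B3LYP-D3(BJ)/def2-SVP, in electronic energy in the gas phase, raises the barrier, counted from the reactant at its lowest located minimum, by 4.9 kcal/mol.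

What about a level that changes functional and basis set at once? Take M06-2X/6-31G(d). The calculation there has a barrier in electronic energy above the reactant at its lowest located minimum at M06-2X/6-31G(d)//B3LYP-D3(BJ)/def2-SVP in the gas phase that comes to 41.7 kcal/mol. The two sides of the step stand at a reaction energy in electronic energy between the separate, relaxed molecules of the two sides at M06-2X/6-31G(d)//B3LYP-D3(BJ)/def2-SVP in the gas phase that comes to 9.4 kcal/mol. Going from B3LYP-D3(BJ)/def2-SVP to M06-2X/6-31G(d)//B3LYP-D3(BJ)/def2-SVP, in electronic energy in the gas phase, raises the barrier, counted from the reactant at its lowest located minimum, by 9.3 kcal/mol.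

Two levels remain. You find a barrier in electronic energy above the reactant at its lowest located minimum at ωB97X-D/6-311+G(d,p)//B3LYP-D3(BJ)/def2-SVP in the gas phase that comes to 35.7 kcal/mol for the saddle point. Across the step you have a reaction energy in electronic energy between the separate, relaxed molecules of the two sides at ωB97X-D/6-311+G(d,p)//B3LYP-D3(BJ)/def2-SVP in the gas phase that comes to 1.8 kcal/mol. Going from B3LYP-D3(BJ)/def2-SVP to ωB97X-D/6-311+G(d,p)//B3LYP-D3(BJ)/def2-SVP, in electronic energy in the gas phase, raises the barrier, counted from the reactant at its lowest located minimum, by 3.3 kcal/mol.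

And the last one, ωB97M-V/def2-TZVP? The saddle point carries a barrier in electronic energy above the reactant at its lowest located minimum at ωB97M-V/def2-TZVP//B3LYP-D3(BJ)/def2-SVP in the gas phase that comes to 38.0 kcal/mol. Across the step you read a reaction energy in electronic energy between the separate, relaxed molecules of the two sides at ωB97M-V/def2-TZVP//B3LYP-D3(BJ)/def2-SVP in the gas phase that comes to 3.5 kcal/mol. Going from B3LYP-D3(BJ)/def2-SVP to ωB97M-V/def2-TZVP//B3LYP-D3(BJ)/def2-SVP, in electronic energy in the gas phase, raises the barrier, counted from the reactant at its lowest located minimum, by 5.6 kcal/mol.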